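How high is the barrier for `CC(C)/[CH:5]=[N+:4](\C)[CH2-:7].Br[C:1]#[CH:8]>>CC(C)[C@@H:5]1[N:4](C)[CH2:7][CH:8]=[C:1]1Br`, and what does its transition state look like?

On seeing the two structures the forecaster thought of a high-lying and electron-rich dipole that should react readily with a triple bond. As drawn, from left to right, this step is a 1,3-dipolar cycloaddition of an azomethine ylide to an alkyne. Partner A is `[CH2-:7]/[N+:4](C)=[CH:5]/C(C)C`, which bears N4, C5 and C7, and partner B is `[CH:8]#[C:1]Br`, which bears C1 and C8.

Look first at what is drawn. In partner A, N4 carries the plus charge and also a methyl group. C7 is a methylene end with the minus charge, and C5 bears the isopropyl group. In partner B, C1 bears the bromine and C8 bears a hydrogen, with a triple bond between them. Two bonds form, C5-C1 and C7-C8. The atoms N4, C5, C1, C8 and C7 thus end up in one ring of five atoms. C5-N4 drops to a single bond, and C1-C8 is drawn as a double bond in the product.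

The forecaster reasoned that the bromine on C1 should give a slight inductive activation and polarize the triple bond. It reasoned that C8 should be the more electrophilic end and that C7 should be the more nucleophilic end of the ylide. The forecaster concluded that the barrier above the complex of the two partners should suit such a ready pairing. C7-C8 would be the more advanced bond at the transition state, joining the best paired ends. C5-C1 should stay longer, with a weaker electronic pairing between its two carbons. The forecaster judged that a strongly exothermic ring closure should put the transition state early on the path. It reasoned that both forming bonds would still be well beyond their final lengths there.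

Now the calculation, one item at a time. Begin with the two partners apart, each with its frontier orbitals. For partner A the calculation places the HOMO of partner A at -4.0 eV at B3LYP-D3(BJ)/def2-SVP and the LUMO of partner A at -0.1 eV at B3LYP-D3(BJ)/def2-SVP. Partner B has the HOMO of partner B at -7.4 eV at B3LYP-D3(BJ)/def2-SVP and the LUMO of partner B at 0.0 eV at B3LYP-D3(BJ)/def2-SVP. Those four levels pair up in two ways, and the gap from the HOMO of partner A to the LUMO of partner B at B3LYP-D3(BJ)/def2-SVP, 4.0 eV, is smaller than the gap from the HOMO of partner B to the LUMO of partner A at B3LYP-D3(BJ)/def2-SVP, 7.4 eV.

Next comes the height you asked about. Unless something else is named, barriers are counted from the complex of the two partners and given in electronic energy, in the gas phase, at ωB97M-V/def2-TZVP//B3LYP-D3(BJ)/def2-SVP. On that footing the calculation gives a 4.4 kcal/mol barrier in electronic energy above the complex of the two partners at ωB97M-V/def2-TZVP//B3LYP-D3(BJ)/def2-SVP in the gas phase. The blind forecast of 12.0 kcal/mol for the barrier in electronic energy above the complex of the two partners at ωB97M-V/def2-TZVP//B3LYP-D3(BJ)/def2-SVP in the gas phase proved 7.6 kcal/mol too high. Over the whole path the step reaches a -86.2 kcal/mol reaction energy in electronic energy between the minima at the two ends of the path at ωB97M-V/def2-TZVP//B3LYP-D3(BJ)/def2-SVP in the gas phase.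

What goes into the climb? Each partner must deform to reach the transition state, and the electronic distortion energy of partner A at B3LYP-D3(BJ)/def2-SVP in the gas phase, 2.2 kcal/mol, is smaller than that of partner B, 4.1 kcal/mol. The opposite term is an electronic interaction energy of -10.9 kcal/mol between the two distorted partners at the transition state at B3LYP-D3(BJ)/def2-SVP in the gas phase.

From here on the talk is of bonds and electrons, and bond orders are Wiberg bond orders in the IAO basis and charges are IAO charges, at B3LYP-D3(BJ)/def2-SVP. Charge has moved between the partners by the transition state: partner A has given up 0.12 e of charge at the transition state, and partner B has taken up 0.12 e of charge at the transition state.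

Now take the two new bonds, one at a time. The optimised structure has a C5-C1 distance of 2.79 Å at the transition state. The forecast of 2.45 Å for C5-C1 proved 0.34 Å too short. The other new bond comes in with a C7-C8 distance of 2.72 Å. The forecast of 2.20 Å for C7-C8 proved 0.52 Å too short. Set side by side, C7-C8 at the transition state, 2.72 Å, is shorter than C5-C1, 2.79 Å. For scale, the path ends with a C5-C1 distance of 1.54 Å at the product end of the path and a C7-C8 distance of 1.51 Å.

Turning from distance to bond order, the bond order of C5-C1 at the transition state, 0.11, and that of C7-C8, 0.12, are about the same. The bonds already present in the partners show a bond order of 1.37 for C5-N4 at the transition state, a bond order of 2.71 for C1-C8 and a bond order of 1.35 for C7-N4.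

That leaves your second question, the look of the transition state. How far has the ring closure come? C5-C1 stands at 11% of its change in bond order, and C7-C8 stands at 10% of its change in bond order. At the transition state, C5-C1 and C7-C8 are about equally far along. On average the two forming bonds stand at 11% of their change in bond order at the transition state. The blind forecast that the transition state would be early holds: the transition state is early.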